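Which bonds are made and lost in `CC[N+:9](=[CH2:5])[O-:7].N#C[C:8](C#N)=[CH2:4]>>CC[N:9]1[CH2:5][C:8](C#N)(C#N)[CH2:4][O:7]1`, what stands at the reacting atoms, and what does the calculation give for this step?

The step drawn here, read from left to right, is a 1,3-dipolar cycloaddition of a nitrone to an alkene.

Two bonds have to be made, C5-C8 and O7-C4, each joining an atom of one reactant to an atom of the other. Of the drawn double bonds, C5-N9 drops to a single bond and C8-C4 drops to a single bond. The nitrone `CC[N+:9](=[CH2:5])[O-:7]` has at N9 an ethyl group, a double bond to the methylene carbon C5 and a single bond to O7; N9 bears a formal positive charge and O7 a formal negative one. The alkene `N#C[C:8](C#N)=[CH2:4]` has a double bond between the methylene carbon C4 and C8, and C8 carries two cyano groups. The product `CC[N:9]1[CH2:5][C:8](C#N)(C#N)[CH2:4][O:7]1` is a single molecule with a ring of five atoms, N9, C5, C8, C4 and O7 in that sequence, and it bears no formal charge on any atom. In the product C8 has four carbon neighbours: C5, C4 and the carbons of the two cyano groups. C5 and C4 are ring methylene groups, C5 bonded to N9 and C4 bonded to O7.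

The energies are electronic, in the gas phase; reaction energies are differences between the separate, relaxed molecules of the two sides; both levels are run on one set of geometries, from B3LYP-D3(BJ)/def2-SVP. The reaction energy of this step is -26.1 kcal/mol at B3LYP-D3(BJ)/def2-SVP, -31.8 kcal/mol at ωB97M-V/def2-TZVP; the shift is -5.7 kcal/mol. Over 482 counted steps of this class, the median shift is -3.8 kcal/mol, with eight of ten between -6.0 kcal/mol and -2.4 kcal/mol; this step, one of those counted, lies inside that span. As to a further step of the class, the class's rule gives its reaction energy at ωB97M-V/def2-TZVP as the one at B3LYP-D3(BJ)/def2-SVP less 3.8 kcal/mol, give or take 2.2 kcal/mol, that span's farthest reach from its median; what the margin covers is the shift's spread among the counted steps, not the error of either level. Applied to this step, the rule turns -26.1 kcal/mol into -29.9 kcal/mol (less 3.8 kcal/mol), against -31.8 kcal/mol at ωB97M-V/def2-TZVP, 1.9 kcal/mol away, inside the margin.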